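In `[CH3:1][S:8][S@:6](=[O:5])C(C)(C)C`, a tert-butyl group sits on the sulfur S6, which carries the oxygen O5 by a drawn double bond and is joined to a second sulfur, S8. The other side of S8 bears a methyl group, whose carbon is C1 and one of whose hydrogens is H1. The step as drawn is `CC(C)(C)[S@:6]([S:8][CH3:1])=[O:5]>>[CH2:1]=[S:8].CC(C)(C)[S:6][OH:5]`. As drawn, from left to right, this step is a syn elimination of a thiosulfinate over five centres, giving a thiocarbonyl compound and a sulfenic acid. The reactant side is this one molecule. The product side holds two: `[CH2:1]=[S:8]`, built from C1 and S8 with the two hydrogens that stay on C1, and `CC(C)(C)[S:6][OH:5]`, built from the tert-butyl group, S6, O5 and H1. The five centres are C1, H1, O5, S6 and S8. On the product side H1-O5 is a new bond, and O5 is now a hydroxyl oxygen on S6. H1-C1 is gone, and S8-S6, the link between the two halves of the reactant, is lost as well. C1-S8 rises to a double bond, and S6-O5 drops to a single bond. S6 is drawn as a stereocentre in the reactant and as none in the sulfenic acid. The class is one in which one molecule becomes two; the geometries, the harmonic frequencies and the energies all come from one level, B3LYP-D3(BJ)/def2-SVP in the gas phase; a reaction energy here is the product side's energy less the reactant side's, taken between the separate, relaxed molecules of the two sides. This step's reaction energy is 23.8 kcal/mol in electronic energy and 21.1 kcal/mol with zero-point energy: a correction of -2.7 kcal/mol. The correction is a change in zero-point energy, the energy that every vibration keeps even at absolute zero: one molecule ends as two, so some vibrations have turned into free motion, and the product side holds less zero-point energy. Over 8,144 computed steps of every class in which one molecule becomes two (up to 24 non-hydrogen atoms), the corrections centre on a median of -3.8 kcal/mol, with four in five between -5.0 kcal/mol and -2.4 kcal/mol; so a step of no known class is estimated by its electronic reaction energy less 3.8 kcal/mol, with 1.4 kcal/mol as the margin. The 83 steps counted for this class have their median correction at -2.5 kcal/mol, and four in five of the corrections lie between -2.8 kcal/mol and -2.0 kcal/mol; the step told here stands inside that range. Knowing the class sharpens the estimate: take 2.5 kcal/mol off the electronic reaction energy of a further step to reach the one with zero-point energy, margin 0.5 kcal/mol, as far as that range reaches from the median; it is the correction's spread that the margin measures: how accurate the reaction energy is at this level is another matter. The coarser rule, worked on this step, gives 20.0 kcal/mol where the calculation has 21.1 kcal/mol: 1.1 kcal/mol apart, inside the coarser rule's margin of 1.4 kcal/mol. With the class known, 23.8 kcal/mol less 2.5 kcal/mol comes to 21.3 kcal/mol, which leaves 0.2 kcal/mol to the computed 21.1 kcal/mol, inside the class's margin of 0.5 kcal/mol; here the class's rule comes nearer.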